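Which bonds do you have to make and break in `C#[C:4][CH2:3][C:5](=O)[OH:9]>>O=[C:5]=[CH2:3].C#[C:4][OH:9]`: O9-C4, C3-C4, C5-O9, and what becomes of C3-C5? The steps of one class all share one pattern of changing bonds between the same elements; in this step a carbon-oxygen bond forms, a carbon-carbon bond breaks, a carbon-oxygen bond breaks and a carbon-carbon single bond becomes a double bond; the members are steps that start from one molecule, taken from two public data sets and computed anew. In the steps of one class the same bonds change and the same ones share an atom; the members have at most 10 non-hydrogen atoms. Start with the reactant, a carboxylic acid, and read it along the chain. You have a terminal alkyne whose inner carbon, C4, is triply bonded to the end carbon and singly bonded to C3. C3 is a methylene carbon carrying two hydrogens, and it is bonded to the carboxyl carbon C5. C5 bears a doubly bonded oxygen and the hydroxyl oxygen O9, and O9 carries the acid's hydrogen. What happens to these atoms? The hydroxyl oxygen O9 is lost from C5 as C5-O9 breaks, and it gains a new partner as O9-C4 forms. C3-C4 breaks, which cuts the chain in two. C3-C5 rises to a double bond. At the saddle point, the reacting atoms C3, C4, O9 and C5 form a ring of four atoms. What do you get? Two molecules: ketene, with its new double bond between C5 and C3, and ethynol, in which the alkyne carbon C4 now bears the hydroxyl group. The geometries come from B3LYP-D3(BJ)/def2-SVP; the barriers, electronic energies in the gas phase, count from the minimum at the reactant end of the path. This step's barrier reads 89.9 kcal/mol at B3LYP-D3(BJ)/def2-SVP and 91.0 kcal/mol at ωB97M-V/def2-TZVP, a move by +1.1 kcal/mol. Over 343 steps of the class, computed alike, that change has a median of +3.6 kcal/mol; its middle eight tenths run from +0.9 kcal/mol to +6.6 kcal/mol: this step lies inside that span. What carries over to a next step computed alike is the barrier at B3LYP-D3(BJ)/def2-SVP plus the class's median, with an allowance of 3.0 kcal/mol, as an estimate of the barrier at ωB97M-V/def2-TZVP: the sum lay that near in eight of ten or more of the steps counted. Taken as it is, this step's barrier at B3LYP-D3(BJ)/def2-SVP misses the one at ωB97M-V/def2-TZVP by 1.1 kcal/mol; the sum with the median, 93.5 kcal/mol, is 2.5 kcal/mol off, within the allowance; on this step the median added makes the miss larger, not smaller. This step is itself among the 343 steps counted.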